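Question: which bonds change in `CC(=O)OC[C:6]#[C:1][CH2:7][O:4][S:3]c1ccccc1>>CC(=O)OC[C:6](=[C:1]=[CH2:7])[S@@:3](c1ccccc1)=[O:4]`, and what does the calculation give for this step and for a further step of its class?

C6-S3 has to be made and C7-O4 has to be broken. As drawn, from left to right, this step is a [2,3]-sigmatropic rearrangement of a propargylic sulfenate to an allenyl sulfoxide.

The reactant is an open chain with one carbon-carbon triple bond, C6-C1. C6 carries a methylene group that bears an acetate ester through the ester's single-bonded oxygen. C1 carries C7, a methylene carbon. C7 is bonded to O4, O4 is bonded to S3, and S3 bears a phenyl ring, which gives the sulfur two neighbours in the reactant.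

The product is an allene built on C6, C1 and C7, with C1 as its middle carbon, bearing no substituent. C7 is a terminal methylene carbon, and C1-C7 is drawn double where the reactant has it single. C6-C1 is drawn double where the reactant has it triple. C6 bears the acetate-carrying methylene group and the sulfur of a sulfoxide. S3 has three neighbours in the product: C6, O4 and the phenyl ring. O4 is bonded to S3 alone, and O4-S3 is drawn double where the reactant has it single. The product is drawn with one defined configuration at S3.

The geometries come from B3LYP-D3(BJ)/def2-SVP and stay the same at both levels; each reaction energy is taken between the reactant and the product, each at its lowest located minimum; all energies are electronic energies in the gas phase. This step's reaction energy reads 2.3 kcal/mol at B3LYP-D3(BJ)/def2-SVP and -5.8 kcal/mol at ωB97M-V/def2-TZVP: the reaction energy shifts by -8.1 kcal/mol; so the reaction energy changes sign with the level. Within the class, over 138 counted steps, the same change of level shifts the reaction energy by -7.8 kcal/mol in the median, by -9.1 kcal/mol to -6.7 kcal/mol in eight of ten; this step, one of those counted, lies inside that span. Given a further step of the class, take 7.8 kcal/mol off its reaction energy at B3LYP-D3(BJ)/def2-SVP to estimate the one at ωB97M-V/def2-TZVP, give or take 1.3 kcal/mol, that span's farthest reach from its median; it is the shift's spread that the margin measures: how near either level comes to the true value is another matter. This step by the rule: 2.3 kcal/mol less 7.8 kcal/mol comes to -5.5 kcal/mol, against -5.8 kcal/mol at ωB97M-V/def2-TZVP, 0.3 kcal/mol away, inside the margin; if the 7.8 kcal/mol is left out, the gap comes to 8.1 kcal/mol.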